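`FC(F)(F)[C:7]#[N+:3][O-:9].C/[CH:2]=[N:1]/c1ccccc1>>C[C@@H:2]1[O:9][N:3]=[C:7](C(F)(F)F)[N:1]1c1ccccc1`

`[CH:7]#[N+:3][O-:9].C/[CH:2]=[N:1]/c1ccccc1>>C[C@@H:2]1[O:9][N:3]=[CH:7][N:1]1c1ccccc1`

Each of the two reactions drawn here, read from left to right, is a 1,3-dipolar cycloaddition of a nitrile oxide to an imine.

The imine is the same in the trifluoromethyl member and the hydrogen member: C2 carries a methyl group and a hydrogen atom, N1 carries a phenyl group, and a double bond joins the two atoms. The second partner in each member is a nitrile oxide, an open chain of the three atoms C7, N3 and O9, with a triple bond C7-N3 and a single bond O9-N3. N3 bears a formal positive charge and O9 a formal negative charge. The reacting atoms are the same in both members. Two bonds form: C7-N1 joins the carbon of the nitrile oxide to the imine nitrogen, and O9-C2 joins its oxygen to the imine carbon. No atom leaves either molecule, and the drawing shows no link between two atoms cut. C7-N3 drops to a double bond, and N1-C2 drops to a single bond. The formal charges on N3 and O9 disappear. The one group that differs stands on C7: a trifluoromethyl group in the trifluoromethyl member, a hydrogen atom in the hydrogen member. It is bonded directly to an atom that gains a bond, and none of its own bonds forms or breaks. Each product is a neutral ring of five atoms, running C2, O9, N3, C7, N1, with C7-N3 as its one double bond. The ring keeps the methyl group on C2, now a stereocentre, and the phenyl group on N1.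

The level B3LYP-D3(BJ)/def2-SVP and the gas phase apply to every barrier here; either member's barrier starts from the separated molecules; both kinds of energy rest on the geometries computed at B3LYP-D3(BJ)/def2-SVP, and the harmonic frequencies are computed there too; gaps of 1.0 kcal/mol or less are left uncalled; the free energies are for 298.15 K, each molecule taken as an ideal gas at 1 atm; the free energy, unlike the electronic energy, counts that two separate molecules give up free motion to reach one saddle point. For the trifluoromethyl member the barrier in electronic energy is 2.0 kcal/mol, for the hydrogen member it is 8.0 kcal/mol; between the two lies a gap of 6.0 kcal/mol, the trifluoromethyl member being the lower. In free energy the calculation gives 16.3 kcal/mol for the trifluoromethyl member and 20.6 kcal/mol for the hydrogen member, a gap of 4.3 kcal/mol with the trifluoromethyl member as the lower. The change from electronic energy to free energy moves the trifluoromethyl member's barrier by +14.3 kcal/mol and the hydrogen member's by +12.6 kcal/mol; taken as the hydrogen member's barrier less the trifluoromethyl member's, the gap is +6.0 kcal/mol in electronic energy and +4.3 kcal/mol in free energy, a move of 1.7 kcal/mol. Over 70 counted pairs, made of 61 reactions of this class, a gap moves by 0.8 kcal/mol in the median where a barrier moves by 13.1 kcal/mol (sizes alone), and by 1.5 kcal/mol or less in eight pairs of ten; of the 59 pairs with a called gap in electronic energy the order is the same in free energy for 46, the other way round for none and too close to call for 13; this pair is one of those counted. When a further pair of the class is taken up, what the gap is in electronic energy serves as the estimate in free energy, and eight of ten stay within 1.5 kcal/mol of that; the barriers themselves move at least twice as far: 13.1 kcal/mol in the median against 0.8 kcal/mol; none of these numbers says how accurate the harmonic treatment is. This pair's gap moves by 1.7 kcal/mol, beyond the allowance of 1.5 kcal/mol; the trifluoromethyl member has the lower barrier in electronic energy and in free energy alike: the order holds.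

How often such an estimate holds was counted on some computed cases of the class; for further cases it may hold less often.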